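The bonds to be made and broken are all contained in the drawn reaction: `CC(=O)[C@@:5](C)([CH3:2])[S@@:7](C)=[O:6]>>CC(=O)[C:5](C)=[CH2:2].C[S:7][OH:6]`. As drawn, from left to right, this step is a sulfoxide syn elimination. On the left stands one molecule, `CC(=O)C(C)(C)[S@@](C)=O`, a methyl ketone with a methylsulfinyl group on its alpha carbon C5. On the right stand two molecules: the unsaturated ketone `[CH2:2]=[C:5](C)C(C)=O` and methanesulfenic acid `C[S:7][OH:6]`. The one new bond is H2-O6, which places H2 on the sulfoxide oxygen O6. H2-C2 breaks at C2, a methyl carbon on C5 in the reactant and a methylene end in the ketone on the right. C5-S7 breaks as well, and the methylsulfinyl group leaves the carbon skeleton. C2-C5 rises to a double bond. C5 carries the acetyl group, two methyl groups and S7 as drawn, and it bears no hydrogen. S7 carries a methyl group and has a defined configuration in the reactant. The link between S7 and O6 is drawn double on the left and single on the right, where O6 bears the former H2.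

Both reaction energies are differences between the separate, relaxed molecules of the two sides, product side less reactant side; in this class one molecule becomes two; energies, geometries and harmonic frequencies alike come from B3LYP-D3(BJ)/def2-SVP, gas phase. This step's reaction energy: 13.6 kcal/mol in electronic energy, 11.2 kcal/mol with zero-point energy; the correction is -2.4 kcal/mol. Zero-point energy is what vibrations hold even at absolute zero; one molecule ends as two, so some vibrations have turned into free motion, and the product side holds less zero-point energy. For the 8,144 computed steps of whatever class in which one molecule becomes two, the largest with 24 non-hydrogen atoms, the median of the corrections is -3.8 kcal/mol and four in five fall between -5.0 kcal/mol and -2.4 kcal/mol; without a class to go by, the estimate is the electronic reaction energy less 3.8 kcal/mol, give or take 1.4 kcal/mol. In this one class 93 steps are counted: median correction -2.9 kcal/mol, four fifths of them between -3.2 kcal/mol and -2.5 kcal/mol; this step lies over that range. The reaction energy with zero-point energy of a further step of this class is estimated by its electronic reaction energy less 2.9 kcal/mol, the margin being 0.4 kcal/mol, that range's farthest reach from its median; the two margins come from how far the corrections scatter; the error of the level itself is in neither. This step by the coarser rule: 9.8 kcal/mol, against 11.2 kcal/mol from the calculation, a gap of 1.4 kcal/mol, inside that rule's margin of 1.4 kcal/mol. The class's rule, worked likewise: 13.6 kcal/mol less 2.9 kcal/mol gives 10.7 kcal/mol, 0.5 kcal/mol from the computed 11.2 kcal/mol, outside the class's margin of 0.4 kcal/mol; of the two the class's rule lands nearer.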